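`C[N+:5](=[CH2:3])[CH2-:2].COC[CH:8]=[C:4](C)C`

Swap the group on C8 of an alkene, and which of the two new bonds at the transition state shows the difference? The methoxymethyl member is drawn as `C[N+:5](=[CH2:3])[CH2-:2].COC[CH:8]=[C:4](C)C>>COC[C@@H:8]1[CH2:3][N:5](C)[CH2:2][C:4]1(C)C`, and the ethoxy member as `C[N+:5](=[CH2:3])[CH2-:2].CCO[CH:8]=[C:4](C)C>>CCO[C@H:8]1[CH2:3][N:5](C)[CH2:2][C:4]1(C)C`. In each, the dipole `[CH2:3]=[N+:5]([CH2-:2])C` meets an alkene at C8 and C4: C3 bonds to C8, C2 bonds to C4, and a ring of five atoms closes with N5 in it. C8-C4 drops to a single bond, and so does C3-N5. C4 carries two methyl groups in both members.

The one thing that differs is the group on C8, an atom that gains a bond. In the methoxymethyl member a methylene carbon stands between C8 and the oxygen; in the ethoxy member the oxygen is bonded directly to C8. Two things are open. What does the exchange do to the barrier? And does it reach only C3-C8, the new bond at the carbon that carries the group, or also C2-C4, at the other end of the alkene?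

A barrier needs a stated convention: unless something else is named, barriers are counted from the separated molecules and given in electronic energy, in the gas phase, at ωB97M-V/def2-TZVP//B3LYP-D3(BJ)/def2-SVP. In the calculation, going from the methoxymethyl member to the ethoxy member raises the barrier in electronic energy above the separated molecules at ωB97M-V/def2-TZVP//B3LYP-D3(BJ)/def2-SVP in the gas phase by 2.6 kcal/mol, from 1.4 kcal/mol to 4.0 kcal/mol.

A difference in height names no bond, and the saddle points have to be inspected. For what comes next, bond orders are Wiberg bond orders in the IAO basis and charges are IAO charges, at B3LYP-D3(BJ)/def2-SVP. Start at the carbon that carries the group. What is the length of C3-C8 in the two structures? In the optimised geometries, C3-C8 at the transition state of the methoxymethyl member, 2.55 Å, and that bond at the transition state of the ethoxy member, 2.53 Å, are about the same. That leaves the other new bond. How long is C2-C4? Here the two structures part: C2-C4 at the transition state of the methoxymethyl member, 2.46 Å, is longer than that bond at the transition state of the ethoxy member, 2.36 Å.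

A length is one thing and progress another. Has either bond come further inside a member? C2-C4 and C3-C8 are about equally far along at the transition state of the methoxymethyl member, and at the transition state of the ethoxy member, C2-C4 and C3-C8 are about equally far along. And where on the path do these saddle points stand? The transition state is early in both members.

Charge is the remaining test at the reacting carbons. At the atom carrying the group, the charge on C8 at the transition state of the ethoxy member, 0.01 e, is more positive than that at the transition state of the methoxymethyl member, -0.21 e. At the other alkene carbon, the charge on C4 at the transition state of the methoxymethyl member, 0.02 e, is more positive than that at the transition state of the ethoxy member, -0.03 e. On the end of the dipole that bonds to C8, the charge on C3 at the transition state of the methoxymethyl member, -0.31 e, is more positive than that at the transition state of the ethoxy member, -0.35 e.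

Where does the step end? In the calculation, the reaction energy in electronic energy between the separate, relaxed molecules of the two sides at ωB97M-V/def2-TZVP//B3LYP-D3(BJ)/def2-SVP in the gas phase for the ethoxy member, -71.4 kcal/mol, is higher than that for the methoxymethyl member, -73.1 kcal/mol.

Does the barrier go along with either distance at the transition state in this pair?

In this pair the lower barrier in electronic energy above the separated molecules at ωB97M-V/def2-TZVP//B3LYP-D3(BJ)/def2-SVP in the gas phase goes with the longer C2-C4 distance at the transition state.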